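In the reactant `C[C:1](C)=[C:7](O)/[N:2]=[C:4](\C)N` four atoms form a chain: C1, C7, N2 and C4. C1 bears two methyl groups and is drawn with a double bond to C7. C7 bears the hydroxyl group and is joined to N2 by a single bond. N2 is drawn with a double bond to C4, and C4 bears a methyl group and an amino group. Every carbon atom of the chain thus carries substituents other than hydrogen.

Two channels lead out of this one structure. In channel 2 a single new bond appears in the drawing: C4-C1 forms, which closes a ring of four atoms, `C[C:1]1(C)[C:7](O)=[N:2][C:4]1(C)N`. In the drawn product C7-C1 drops to a single bond, C7-N2 rises to a double bond and C4-N2 drops to a single bond. In channel 1 two new bonds appear: C7-C4 forms and C1-N2 forms, which gives `C[C:1]1(C)[N:2]2[C:7]1(O)[C:4]2(C)N`, two rings of three atoms that share the bond between C7 and N2. There C7-C1 drops to a single bond and C4-N2 drops to a single bond, and no double bond is left in the drawing.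

From the structures alone, the forecaster reasoned that channel 2 makes only one bond and would keep an ordinary imine in its ring. It reasoned that the amino and hydroxyl groups would help this closure somewhat. For channel 1 the forecaster pictured a bicyclic cage whose cost would be felt at the transition state. It thought the folding back of the chain and the giving up of both double bonds should add to that cost. The forecaster expected that channel 2 would have the lower barrier by a wide margin.

A word on the quantities used for the saddle points: the bond orders are of Wiberg's kind, in the IAO basis and the charges are IAO charges, at B3LYP-D3(BJ)/def2-SVP on the data set's geometries. At the saddle point of channel 2, C4-C1 has made 42% of its change in bond order at the transition state of channel 2, and the transition state of channel 2 is central. Channel 1 has two forming bonds to ask about: C7-C4 has made 82% of its change in bond order at the transition state of channel 1, and C1-N2 has made 45% of its change in bond order. On these two bonds the calculation gives that C7-C4 is further along than C1-N2 at the transition state of channel 1, and the transition state of channel 1 is late.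

For the energies a convention is needed: unless something else is named, an energy here is an electronic energy at B3LYP-D3/TZVP in the gas phase, and a barrier is counted from the reactant as the data set optimised it on its own. The energies are the RGD1 data set's own, at B3LYP-D3/TZVP; the set assigned each saddle point to its reaction with a trained classifier and reports no path followed from any of them at a DFT level; bond orders and charges are ours, at B3LYP-D3(BJ)/def2-SVP on the data set's geometries. On which channel has which barrier: the blind forecast that channel 2 would have the lower barrier holds: the barrier in electronic energy at B3LYP-D3/TZVP in the gas phase (above the reactant as the data set optimised it on its own) on channel 2, 34.8 kcal/mol, is lower than that on channel 1, 74.0 kcal/mol. For the difference the calculation gives that the barrier in electronic energy at B3LYP-D3/TZVP in the gas phase (above the reactant as the data set optimised it on its own) of channel 2 lies 39.2 kcal/mol below that of channel 1. Within what the data set contains, channel 2 is favoured over channel 1, of the channels that the data set holds from this reactant. On the size of the gap: the blind forecast of 20.0 kcal/mol for the gap by which channel 2 would lie below the other, both barriers taken in electronic energy at B3LYP-D3/TZVP in the gas phase (above the reactant as the data set optimised it on its own), came out 19.2 kcal/mol too small. The two product sides differ as well: according to the calculation, the reaction energy in electronic energy at B3LYP-D3/TZVP in the gas phase (between the molecules of the two sides, each as the data set optimised it on its own) on channel 1, 50.7 kcal/mol, is higher than that on channel 2, 11.2 kcal/mol.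

What sets the two saddle points apart in charge? The calculation gives, for channel 2, C1 with a charge of -0.13 e at the transition state of channel 2, and for channel 1, C1 with a charge of 0.16 e at the transition state of channel 1. At the carbon atom that bears the amino group, the calculation gives that the charge on C4 at the transition state of channel 1, 0.23 e, is more negative than that at the transition state of channel 2, 0.29 e. Does the charge on C4 go along with the barrier here? In this pair the lower barrier in electronic energy at B3LYP-D3/TZVP in the gas phase goes with the more positive charge on C4 at the transition state.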